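`C1CC([C:7](=[O:5])[SiH3:4])C1`

The bonds to be made and broken lie among three labelled atoms, Si4, O5 and C7, in the reaction `C1CC([C:7](=[O:5])[SiH3:4])C1>>C1CC([C:7][O:5][SiH3:4])C1`. The step drawn here, read from left to right, is a 1,2-shift of silicon from carbon to oxygen in an acylsilane. In the reactant, C7 is a carbonyl carbon: it carries a double bond to O5, a single bond to Si4 and a single bond to a carbon of a cyclobutane ring. That ring has four carbons, three of them methylene groups and the remaining one a methine carbon joined to C7. Si4 belongs to an unsubstituted silyl group, bearing three hydrogens beside its bond to C7. O5 is terminal in the reactant, bonded to C7 alone, and no atom of the molecule carries a formal charge. One bond forms and one breaks: Si4-O5 is the new bond, and Si4-C7 breaks. In the same step, C7-O5 drops to a single bond. The silicon atom keeps its three hydrogens and exchanges one neighbour for another, the carbon C7 for the oxygen O5. No bond of the ring stands among those that change, and the bond from C7 to the ring stays in place. Reactant and product are isomers, built from the same atoms. In the product, O5 bears two single bonds, to C7 and to Si4, and the silyl group is attached through oxygen. C7 now bears two bonds, to O5 and to the ring carbon, and is a carbene carbon. On geometries from B3LYP-D3(BJ)/def2-SVP throughout: electronic energies in the gas phase, with barriers from the reactant at its lowest located minimum. This step's barrier is 29.5 kcal/mol at M06-2X/def2-TZVP and 29.7 kcal/mol at ωB97M-V/def2-TZVP: it moves by +0.2 kcal/mol. Its class, 81 steps computed alike, has a median of -0.2 kcal/mol for that change, with eight of ten from -0.4 kcal/mol to +0.1 kcal/mol: this step lies over the upper end of that span. The class's median move, -0.2 kcal/mol, is small: what counts on a next step of this class computed alike is the allowance: the barrier at M06-2X/def2-TZVP with the median added came within 0.3 kcal/mol of the barrier at ωB97M-V/def2-TZVP in eight of ten or more of these steps. For this step the sum did not come within the allowance: 29.3 kcal/mol, 0.4 kcal/mol from its barrier at ωB97M-V/def2-TZVP; taken as it is, the barrier at M06-2X/def2-TZVP misses that at ωB97M-V/def2-TZVP by 0.2 kcal/mol; this step is itself among the 81 steps counted.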